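`FC(F)(F)c1ccc([S@@:6]([CH2:4][CH3:2])=[O:1])cc1>>[CH2:2]=[CH2:4].FC(F)(F)c1ccc([S:6][OH:1])cc1`

`COc1ccc([S@:6]([CH2:4][CH3:2])=[O:1])cc1>>[CH2:2]=[CH2:4].COc1ccc([S:6][OH:1])cc1`

Taken from left to right as drawn, the one reaction is a sulfoxide syn elimination and so is the other.

The trifluoromethyl member carries a trifluoromethyl group on the benzene ring where the methoxy member carries a methoxy group. On the left-hand side of each reaction stands one molecule, an aryl ethyl sulfoxide: S6 bears the ring, the oxygen O1 and the ethyl chain, whose C4 is attached to S6 and whose terminal carbon C2 carries the named hydrogen H2. On the right-hand side stand two molecules, ethene and an aryl sulfenic acid, in which the ring remains on S6 and O1 bears the former H2. In both reactions, H2-O1 forms, H2-C2 breaks and C4-S6 breaks. C2-C4 rises to a double bond in ethene, and the sulfur-oxygen bond, drawn double on the left-hand side, is drawn single on the right-hand side. In each member the changed group sits further off from these atoms: across the ring from S6, at the ring position para to the carbon that bears S6, on both sides of the reaction.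

Only the kind of energy changes; level and medium stay B3LYP-D3(BJ)/def2-SVP and the gas phase; structures are not part of the comparison: reactants and products are those of B3LYP-D3(BJ)/def2-SVP, and so are the harmonic frequencies; which member has the lower, that is the more negative, reaction energy is said only for differences above 1.0 kcal/mol; right-hand side less left-hand side, taken between the separate, relaxed molecules of the two sides: that is either member's reaction energy; the conditions behind a free energy are an ideal gas at 1 atm for each molecule, and 298.15 K; where one molecule becomes two, vibration is traded for the free motion of a further molecule, and the entropy so gained puts the reaction energy in free energy below the electronic one.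

For the reaction energy in electronic energy the calculation returns 13.6 kcal/mol for the trifluoromethyl member and 15.7 kcal/mol for the methoxy member: the trifluoromethyl member is lower in reaction energy by 2.1 kcal/mol.

In free energy the trifluoromethyl member shows a reaction energy of 0.0 kcal/mol, the methoxy member one of 1.3 kcal/mol; the two differ by 1.3 kcal/mol, with the trifluoromethyl member the lower.

Subtracting the trifluoromethyl member's reaction energy from the methoxy member's gives the energy of a formal exchange: the methoxy member's reaction forwards, the trifluoromethyl member's backwards.

As the kind of energy changes, the trifluoromethyl member's reaction energy shifts by -13.6 kcal/mol, the methoxy member's by -14.4 kcal/mol; the difference was +2.1 kcal/mol and becomes +1.3 kcal/mol: a change of 0.8 kcal/mol.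

For 74 pairs from 69 reactions of the class, by size, reaction energies shift by 15.5 kcal/mol in the median and differences change by 0.8 kcal/mol; eight in ten differences change by no more than 1.5 kcal/mol; ranking is possible in electronic energy for 47 pairs: in free energy the ranking comes out the same in 40, opposite in none, too close to call in 7; this pair is part of that count.

For a pair of the class that was not counted, no correction is applied: the difference in electronic energy is taken over in free energy, and eight times out of ten that misses by 1.5 kcal/mol or less; in 40 of the 47 ranked pairs the lower member stays the same; single reaction energies are shifted at least twice as much, 15.5 kcal/mol against 0.8 kcal/mol in the median; agreement between the two settings is counted; the accuracy of the harmonic treatment is a separate matter.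

This pair's own difference changes by 0.8 kcal/mol between the two settings, within the rule's 1.5 kcal/mol; the ranking is the same both times: the trifluoromethyl member lies lower in electronic energy and in free energy.

How often such an estimate holds was counted on some computed cases of the class; for further cases it may hold less often.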